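Which bonds have to change in `c1(cc(F)c(c([c:2]1)F)N1C(=O)c2ccccc2C1=O)N(C(=O)c1occc1C)C[CH:5]=[CH2:8]>>c1cc(c(C(=O)N2c3cc(F)c(N4C(c5ccccc5C4=O)=O)c(F)[c:2]3[CH2:8][CH:5]C2)o1)C`? The drawn structures mark one bond to be made, C8-C2, and none to be broken outright. C8-C5 becomes a single bond. This is a six-membered ring closure by an aryl radical on an allyl group.

C2 is the ring carbon that carries the radical. One neighbour of C2 bears fluorine, and the other bears the amide nitrogen. A second fluorine and a phthalimide group also sit on that ring. On the nitrogen stands the allyl group: a methylene, then C5, then the terminal carbon C8. The nitrogen also carries the carbonyl group of the methylfuran. In the product, the unpaired electron sits on C5, and C8 is a methylene joined to C2.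

So the questions are plain. How far apart are C8 and C2 in the transition structure? Has C8-C5 stretched there? What is the barrier, and where does the step finish?

The optimised transition state has C8-C2 of length 2.40 Å in the transition state and a C8-C5 distance of 1.34 Å at the saddle. The reactant has a C8-C5 length of 1.32 Å at the start of the path. The product has a C8-C2 length of 1.51 Å at the product end and a C8-C5 distance of 1.49 Å at the path's end.

Now the energies. For these, gas-phase electronic energy is meant, counted from the minimum at the start of the path. OrbMol v2 (a neural network potential) yielded the structures and energies. The calculation puts this step at a 1.9 kcal/mol barrier. For the finish of the step, it gives a reaction energy of -43.1 kcal/mol, between the two end minima. The barrier belongs to one starting conformer. The potential imitates ωB97M-V in def2-TZVPD.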